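How high is the barrier when iron hands a hydride to a ring ketone? `OC[C@H]1OC[C:4](=[O:3])C[C@@H]1O.[FeH2:7]<-1<-2(<-[C-]#[O+])<-[NH:1](CC[P:6]2(C(C)C)C(C)C)CC[P]1(C(C)C)C(C)C>>[FeH+:7]<-1<-2(<-[NH:1](CC[P]2(C(C)C)C(C)C)CC[P:6]1(C(C)C)C(C)C)<-[C-]#[O+].OC[C@H]1OC[C@H:4]([O-:3])C[C@@H]1O`. The step is a hydride transfer from iron to a carbonyl carbon, which gives an ion pair. In the drawing C4-H7a forms, and Fe7-H7a breaks. A neural network potential named OrbMol v2 produced both geometries and energies. The ligands on Fe7 at the start include carbon monoxide and an amine pincer with two diisopropylphosphino arms, and H7b and H7a are bonded to Fe7 as well. Ethylene chains link N1 to both phosphorus atoms, one of them P6. The ketone is a six-membered ring with a single ring oxygen, and its carbonyl carbon C4 bears O3 and lies between ring methylene groups, while hydroxyl and hydroxymethyl groups hang on the ring. At the start the two molecules form one complex. The complex was taken as a singlet throughout.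

The forecaster saw the drawing, the kind of step, the method and a note on the starting form, and no number. The forecaster took H7a to be strongly hydridic, with H7b across from it as a second strong donor on a neutral, electron-rich iron that carried a single withdrawing carbon monoxide. H1 on the amine was expected to hold O3 by a hydrogen bond, pre-organising the ketone and easing the negative charge growing on O3, and no ligand needed to leave in this outer-sphere step. The ketone seemed unconjugated and only moderately hindered, with the ring oxygen adding some electrophilic pull at C4 and the hydroxyl groups perhaps lending the alkoxide a little help. Against this, nothing around the partners paid for charge separation in a cation and alkoxide pair, which was thought to push the saddle point somewhat late and lift the barrier above what hydricity alone suggested. The forecaster also reasoned that the bound start meant favourable contacts had to be given up on the way. Balancing these effects, the forecaster settled on a modest barrier, with the transfer about half complete.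

The calculation located the saddle point between the minima. C4-H7a stands at 1.64 Å at the saddle point, and Fe7-H7a is 1.65 Å at the saddle point. On C4-H7a at the saddle point the forecaster named 1.60 Å, which is 0.04 Å too short. For Fe7-H7a in the transition state the guess stood at 1.72 Å, 0.07 Å too long. O3···H1 is 1.94 Å in the transition structure, and at the saddle point N1-H1 is 1.03 Å. O3-C4 stands at 1.25 Å in the transition structure, and Fe7-P6 is 2.21 Å at the saddle. Fe7-H7b reads 1.54 Å at the transition state, and Fe7-N1 is 2.07 Å in the transition state. Bond lengths at the start and the end are left out, as too few were checked. At the end H7a still bridges to Fe7, although the drawing gives no bond. H1 stays on N1, and at the end it holds O3 in an ion pair, and its own move was not followed. OrbMol v2 was fitted to ωB97M-V/def2-TZVPD; a small network trained at this level on like steps corrected the electronic energies. Electronic energies include no zero-point energy, and a hydrogen moves in this step. Gas-phase electronic energy is meant, measured from the first minimum. The step has a 4.2 kcal/mol barrier. The start is one located arrangement of the partners, in one conformer, which need not be the lowest. On the barrier the forecaster said 11.0 kcal/mol, which is 6.8 kcal/mol too high. End minus start is 0.3 kcal/mol, too little to call one the lower. The remaining steps of the cycle were left out.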